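Which bonds change when this open chain closes, and what does its barrier tell me about a further step of its class?

Start with the drawing, where the groups on the reacting atoms can be read: `FC(F)/[N:3]=[CH:8]/[CH:2]=[N+:4]=[N-:1]>>FC(F)[n:3]1[n:1][n:4][cH:2][cH:8]1`. The step drawn here, read from left to right, is a ring closure of an alpha-diazoimine to a 1,2,3-triazole.

On the left, a difluoromethyl group sits on the imine nitrogen N3, and N3 is double-bonded to C8. C8 carries one hydrogen and is joined to C2, which carries one hydrogen as well. C2 is the diazo carbon: it is double-bonded to N4, which bears a formal positive charge, and N4 is bonded to the terminal N1, which bears a formal negative charge. N3-N1 forms and closes a five-membered ring of N3, C8, C2, N4 and N1. In the same step, N3-C8 and C2-N4 drop to single bonds and C8-C2 rises to a double bond. The product carries no formal charges.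

The zero of every barrier is the reactant at its lowest located minimum; the geometries are those optimised in the gas phase, and a solvent model enters by single-point energies on them; the level is B3LYP-D3(BJ)/def2-SVP throughout, and the kind of energy is electronic. This step's barrier stands at 11.0 kcal/mol in a conductor-like polarizable continuum model of acetonitrile and at 10.3 kcal/mol in the SMD (solvation model based on density) continuum model of acetonitrile, and the shift is -0.7 kcal/mol. Across the 92 steps counted in this class, the median of the shifts is -0.6 kcal/mol, and -0.7 kcal/mol to -0.4 kcal/mol is the span of eight in ten; this step is one of the counted; it lies at the lower edge of that span. With a further step of the class in view, the barrier in the SMD model of acetonitrile is estimated as the one in the conductor-like model of acetonitrile less 0.6 kcal/mol; the margin on that is 0.2 kcal/mol (so far does the span reach from its median); the margin takes up the spread of the shift: how near a continuum model comes to a real solvent is another matter. With this step's own numbers the rule reads 11.0 kcal/mol less 0.6 kcal/mol, or 10.4 kcal/mol; the calculation in the SMD model of acetonitrile gives 10.3 kcal/mol; the two lie 0.1 kcal/mol apart, inside the margin; the barrier in the conductor-like model of acetonitrile, left as it is, lies 0.7 kcal/mol from the value computed in the SMD model of acetonitrile.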